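What groups sit at the reacting atoms of this ring, and how far along its path does the saddle point of this step lie?

Take the reaction as drawn: `COC(OC)[c:9]1[n:8][n:2][n:4](-c2ccccc2)[n:5]1>>COC(OC)[C:9]#[N+:5][N-:4]c1ccccc1.[N:8]#[N:2]`. The reactant is a five-membered ring of four nitrogens and one carbon. Go round it from the carbon: C9, N8, N2, N4, N5, and back to C9. Two ring atoms carry a group. C9 bears a dimethoxymethyl group, a carbon with one hydrogen and two methoxy groups on it. N4 bears a phenyl group. N8, N2 and N5 carry nothing beyond their ring bonds. N8 stands next to the substituted carbon, N2 stands next to the substituted nitrogen, and N5 stands between the two substituted atoms, bonded to both C9 and N4.

As drawn, from left to right, this step is a loss of dinitrogen from a 2,5-disubstituted tetrazole to a nitrile imine.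

Now follow the atoms from the left side to the right. Two ring bonds break, C9-N8 and N4-N2. No bond forms between atoms that were apart: every pair joined on the right is already joined on the left. Cutting these two bonds opens the ring at two places and leaves two fragments. N2 and N8, still joined to each other, leave as dinitrogen, drawn as `N#N` with a triple bond between them. The other fragment keeps C9, N5 and N4 as an open chain, with the dimethoxymethyl group at one end and the phenyl group at the other. In that product C9 and N5 are drawn with a triple bond, N5 carries a formal plus charge and N4 a formal minus charge. The two formal charges cancel, and the reactant as drawn carries none. Each group stays on its atom from left to right: the dimethoxymethyl group on C9, the phenyl group on N4.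

At B3LYP-D3(BJ)/def2-SVP in the gas phase: electronic energies, counted from the minimum at the reactant end of the path; a bond's progress is the share made of its change in Wiberg bond order between the path's two ends. The step has a barrier of 39.3 kcal/mol and a reaction energy of +18.6 kcal/mol. The saddle point in numbers: C9-N8 1.76 Å (bond order 0.54) and N4-N2 2.25 Å (bond order 0.28). On the mean the two breaking bonds have come 69% of their way at the saddle point; the 74 steps of its class computed alike show a median of 68%, eight of ten between 67% and 71%: this step lies inside that span. Up to a reaction energy of +20.4 kcal/mol, their median, these steps make up the less uphill half, with saddle points at a median of 68%; the other half at 69%: in this class the two halves do not part clearly; this step is of the less uphill half. Taken class by class, 87 classes computed alike: the classes' saddle points lie at a median of 27% in the third with the most downhill median reaction energies (-107.9 kcal/mol to -31.5 kcal/mol), 39% in the middle third, 51% in the third at the uphill end (-9.5 kcal/mol to +39.7 kcal/mol); this step's class, at +20.4 kcal/mol, belongs to the last third; for related steps textbooks know this direction, the more downhill the earlier the saddle point, as the Hammond postulate.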